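`Cc1cccc([C:8]#[N+:3][S-:5])c1.C[CH:7]=[CH2:9]>>Cc1cccc([C:8]2=[N:3][S:5][C@@H:7](C)[CH2:9]2)c1`

`Cc1cccc([C:8]#[N+:3][S-:5])c1.CO[CH:7]=[CH2:9]>>CO[C@@H:7]1[S:5][N:3]=[C:8](c2cccc(C)c2)[CH2:9]1`

The pair shown is made of two reactions of a single class: from left to right as drawn, a 1,3-dipolar cycloaddition of a nitrile sulfide to an alkene each time.

The two reactions differ in one group, the one on C7: the methyl member has a methyl group there, and the methoxy member has a methoxy group, attached through its oxygen. On the left-hand side of each reaction stand two molecules. One is the same aryl nitrile sulfide in both members: C8 carries a triple bond to N3, and N3 is bonded to S5, with a positive formal charge drawn on N3 and a negative one on S5. The other is the alkene, in which C7 is doubly bonded to C9, a methylene end. On the right-hand side of each reaction stands one molecule, an uncharged five-membered ring of S5, N3, C8, C9 and C7. Two bonds are new in this ring: C8-C9 and S5-C7. The bond between C8 and N3, triple on the left-hand side, is drawn double on the right-hand side, and C9-C7 drops to a single bond. On each side the varied group sits directly on C7, an atom whose bonds change: there C7 is an alkene carbon on the left-hand side and a ring carbon bonded to S5 and C9 on the right-hand side.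

Either member's reaction energy is a difference between the separate, relaxed molecules of the two sides: right-hand side less left-hand side; the reaction energies compared are electronic ones, from the single level B3LYP-D3(BJ)/def2-SVP; lower means more negative or less positive, and a lower member is named only where the two differ by more than 1.0 kcal/mol; the four numbers rest on the structures optimised in the gas phase.

In the gas phase, -44.7 kcal/mol is computed as the reaction energy of the methyl member, -42.1 kcal/mol as that of the methoxy member; the methyl member's reaction energy is the lower of the two, by 2.6 kcal/mol.

The methyl member's reaction energy in a conductor-like polarizable continuum model of acetonitrile amounts to -43.6 kcal/mol, the methoxy member's to -40.8 kcal/mol: a difference of 2.8 kcal/mol, and the methyl member lies lower.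

On paper, the methoxy member's reaction forwards and the methyl member's backwards add up to an exchange, whose energy is the methoxy member's reaction energy less the methyl member's.

As the medium changes, the methyl member's reaction energy shifts by +1.1 kcal/mol, the methoxy member's by +1.3 kcal/mol; that takes the difference from +2.6 kcal/mol to +2.8 kcal/mol: a change of 0.2 kcal/mol.

From 621 reactions of this class 1,131 pairs were formed and counted: signs aside, the median is 2.7 kcal/mol for a reaction energy's shift and 0.8 kcal/mol for a difference's change, and 1.6 kcal/mol bounds the change in eight pairs out of ten; 879 pairs can be ranked in the gas phase, and in the conductor-like model of acetonitrile the ranking is unchanged in 811, reversed in 2 and lost, as too close, in 66; this pair is part of that count.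

For one more pair from the class, the difference in the gas phase is kept as the estimate in the conductor-like model of acetonitrile, with 1.6 kcal/mol either way covering eight cases out of ten; the lower member stays the lower in 811 of 879 pairs that can be ranked; the 0.8 kcal/mol of a difference compares with 2.7 kcal/mol for a reaction energy on its own: at least double; what is measured is the change of medium, not the error of the continuum model.

This pair's own difference changes by 0.2 kcal/mol between the two settings, within the rule's 1.6 kcal/mol; and the methyl member keeps the lower reaction energy from the gas phase to the conductor-like model of acetonitrile.

How often such an estimate holds was counted on some computed cases of the class; for further cases it may hold less often.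

B3LYP-D3(BJ)/def2-SVP puts the gas-phase reaction energies too high: on the same geometries ωB97M-V/def2-TZVP gives -52.1 kcal/mol for the methyl member and -50.0 kcal/mol for the methoxy member.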